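Student: How would somebody who sees only `C=[C:3]1C[C@H:4]1/[N:9]=[NH+:2]\[CH-:6]O` and `C=[C:3]1C[CH:4]=[N:9][NH:2][CH:6]1O` estimate this step, and how near does the estimate come?

Tutor: The forecaster thought of a ring expansion on seeing the structures. It reasoned that C6, drawn with the negative formal charge, would act as the attacking end of the chain. It expected C3, the ring carbon that carries the exocyclic methylene group, to be the natural partner of C6. The forecaster pictured the electrons of the ring bond being pushed toward C4 as C6 came near, and it pictured C4 passing them on toward N9.

Let me set beside this what the drawings alone tell. C6-C3 forms and C3-C4 breaks. The three-membered ring of the reactant is opened, and the product holds a six-membered ring made of C3, the methylene carbon, C4, N9, N2 and C6. The exocyclic methylene group stays on C3, the hydroxyl group stays on C6, and the formal charges on N2 and C6 are gone in the product.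

On the barrier, the forecaster argued that opening the small ring should cost little, and it argued that the new carbon-carbon bond would pay for the loss. It also expected a push from the disappearance of the two formal charges. The forecaster reasoned that C6 would still have to reach a position from which it can attack, so it expected some climb to remain.

On the geometry, the forecaster expected both bond changes to have gone some way at the top. The ring bond should then be clearly stretched beyond its ring value, and the new contact should still be long. Its committed guess was that the transition state would be central.

Now to the calculation, beginning with the geometry. The optimised saddle point has a single imaginary frequency of 349i cm-1, and within that motion C6-C3 makes up 89% of the stretching of the two forming and breaking bonds in the imaginary mode. For the new bond the saddle point shows a C6-C3 distance of 2.21 Å at the transition state. On this distance, the forecast of 2.25 Å for C6-C3 is 0.04 Å longer than the calculated value and counts as a hit.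

The ring bond is the next to ask about. It starts from a C3-C4 distance of 1.48 Å at the reactant end of the path, and the top of the path shows a C3-C4 distance of 1.57 Å at the transition state. The forecast of 1.95 Å for C3-C4 is 0.38 Å longer than the calculated value.

How high is the top? A word on the convention: barriers are counted from the minimum at the reactant end of the path; unless something else is named they are given in electronic energy, in the gas phase, at ωB97M-V/def2-TZVP//B3LYP-D3(BJ)/def2-SVP. The climb comes out as a 14.3 kcal/mol barrier in electronic energy above the minimum at the reactant end of the path at ωB97M-V/def2-TZVP//B3LYP-D3(BJ)/def2-SVP in the gas phase. For that energy, the blind forecast of 18.0 kcal/mol for the barrier in electronic energy above the minimum at the reactant end of the path at ωB97M-V/def2-TZVP//B3LYP-D3(BJ)/def2-SVP in the gas phase lies 3.7 kcal/mol over the calculated value.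

What remains is how far the two bonds have come at the saddle point. To fix the terms, bond orders are Wiberg bond orders in the IAO basis and charges are IAO charges, at B3LYP-D3(BJ)/def2-SVP. In these terms C6-C3 stands at 30% of its change in bond order at the transition state, while C3-C4 stands at 14% of its change in bond order. The calculation also finds that on average the two forming and breaking bonds stand at 22% of their change in bond order. Regarding the place of the saddle point on the path, the blind forecast that the transition state would be central does not hold: the saddle point is early.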